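The diene `Cl[C:2]1=[CH:4][CH:3]=[CH:9]C1` is a five-membered ring in which C2 bears the chlorine and C9, at the other terminus, bears a hydrogen; C4 and C3 lie between them, and a methylene group links C2 to C9. Its partner `FC(F)(F)[CH:6]=[O:1]` has the trifluoromethyl group on the carbonyl carbon C6, which is double-bonded to O1. The fork concerns which terminus of the diene receives C6. In the two ortho paths C2-C6 forms and C9-O1 forms, which puts the new carbon-carbon bond on the chlorine-bearing carbon, as in `FC(F)(F)[C@@H:6]1[O:1][C@@H:9]2[CH:3]=[CH:4][C@@:2]1(Cl)C2`. In the two meta paths C9-C6 forms and C2-O1 forms, leaving oxygen and chlorine on the same carbon, as in `FC(F)(F)[C@@H]1O[C@@]2(Cl)C=C[C@@H]1C2`. Each regiochemistry comes in an endo and an exo variant, giving four paths, and in every one the reacting atoms form a ring of six atoms at the transition state.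

The forecaster reasoned that the chlorine would push electron density toward C9 as a weak lone-pair donor. It reasoned that C6, next to the trifluoromethyl group, should be the electrophilic end of the aldehyde, so that joining C9 to C6 would be the best pairing. The forecaster argued that oxygen and chlorine on one carbon would stabilise each other, and that both ortho paths should therefore have the higher barriers. The forecaster thought that the trifluoromethyl group would offer no attraction to the diene in the endo arrangement, and it expected exo to lie slightly below endo within each family, with the regiochemical gap the larger of the two.

A convention for the energies comes first: unless something else is named, an energy here is an electronic energy at ωB97M-V/def2-TZVP on geometries from B3LYP-D3(BJ)/def2-SVP in the gas phase, and a barrier is counted from the separated molecules. On the order of the four barriers, the blind forecast that the barriers would rise in the order the exo meta path, the endo meta path, the exo ortho path and the endo ortho path does not hold: in rising order of the barrier in electronic energy above the separated molecules at ωB97M-V/def2-TZVP//B3LYP-D3(BJ)/def2-SVP in the gas phase: the endo meta path, 10.3 kcal/mol; the exo meta path, 12.2 kcal/mol, and the endo ortho path, 12.4 kcal/mol, about the same; the exo ortho path, 16.5 kcal/mol.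

Within the meta family, the barrier in electronic energy above the separated molecules at ωB97M-V/def2-TZVP//B3LYP-D3(BJ)/def2-SVP in the gas phase of the exo meta path lies 1.9 kcal/mol above that of the endo meta path. The resulting verdict is that the endo meta path is favoured over the exo meta path, of the paths computed. Across the whole set the calculation finds a range of 6.2 kcal/mol between the lowest and the highest value of the barrier in electronic energy above the separated molecules at ωB97M-V/def2-TZVP//B3LYP-D3(BJ)/def2-SVP in the gas phase in the series.

What distinguishes the transition states is the next question, and it needs a definition: by bond order is meant the Wiberg bond order in the IAO basis, at B3LYP-D3(BJ)/def2-SVP. As to position along the path, the transition state is central in all four paths. On the endo meta path C9-C6 has made 54% of its change in bond order at the transition state of the endo meta path, while C2-O1 has made 26% of its change in bond order. For the same path, at the transition state of the endo meta path, C9-C6 is further along than C2-O1. The exo variant has the same two bonds to consider, and C9-C6 is further along than C2-O1 at the transition state of the exo meta path. On the endo ortho path C2-C6 has made 51% of its change in bond order at the transition state of the endo ortho path, and C9-O1 has made 34% of its change in bond order. The four paths can be set side by side, in rising order of the synchronicity at the transition state: the endo meta path, 0.66, and the exo meta path, 0.66, about the same; the endo ortho path, 0.81, and the exo ortho path, 0.85, about the same.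

The products remain to be compared, in rising order of the reaction energy in electronic energy between the separate, relaxed molecules of the two sides at ωB97M-V/def2-TZVP//B3LYP-D3(BJ)/def2-SVP in the gas phase: the exo meta path, -20.8 kcal/mol, and the endo meta path, -20.1 kcal/mol, about the same; the endo ortho path, -18.5 kcal/mol, and the exo ortho path, -18.3 kcal/mol, about the same. Does the reaction energy go along with the barrier here? Among the four paths, in every pair that differs in both, the lower barrier in electronic energy above the separated molecules at ωB97M-V/def2-TZVP//B3LYP-D3(BJ)/def2-SVP in the gas phase goes with the lower reaction energy between the separate, relaxed molecules of the two sides; in two further pairs the barrier differs though the reaction energy does not.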